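Let us begin with what the drawing tells us. Here is the first case, `CC(=O)c1ccc([C@H:3]2[CH:6]=[CH:8][CH2:9][O:5][S@@:4]2=O)cc1>>CC(=O)c1ccc(/[CH:3]=[CH:6]/[CH:8]=[CH2:9])cc1.O=[S:4]=[O:5]`, and next to it we write the second ring, `C[C@@H:3]1[CH:6]=[CH:8][CH2:9][O:5][S@:4]1=O`. Both are six-membered rings made of C3, C6, C8, C9, O5 and S4, with a further oxygen doubly bonded to the sulfur. C3 bears a 4-acetylphenyl group in one ring and a methyl group in the other, and that is the whole change. We see C3-S4 break and C9-O5 break, and sulfur dioxide leaves. C3-C6 rises to a double bond, C8-C9 rises to a double bond, S4-O5 rises to a double bond, and C6-C8 drops to a single bond. The varied group therefore stands on an atom that loses a bond.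

What should a group on that carbon do? The forecaster pictured C3 taking on unsaturated character in the transition state. A methyl group would give that carbon only weak help. The aryl ring should conjugate with the forming C3-C6 double bond, and the para acetyl group should extend that delocalization further. The forecaster expected the 4-acetylphenyl member to have the lower barrier, and it guessed a clear gap below the methyl member.

Barriers are counted from the reactant at its lowest located minimum; unless something else is named they are given in electronic energy, in the gas phase, at ωB97M-V/def2-TZVP//B3LYP-D3(BJ)/def2-SVP. On the ordering of the two members, the blind forecast that the 4-acetylphenyl member would have the lower barrier holds: the barrier in electronic energy above the reactant at its lowest located minimum at ωB97M-V/def2-TZVP//B3LYP-D3(BJ)/def2-SVP in the gas phase for the methyl member, 26.6 kcal/mol, is higher than that for the 4-acetylphenyl member, 25.4 kcal/mol. The blind forecast of 2.5 kcal/mol for the gap by which the 4-acetylphenyl member would lie below the other, both barriers taken in electronic energy above the reactant at its lowest located minimum at ωB97M-V/def2-TZVP//B3LYP-D3(BJ)/def2-SVP in the gas phase, came out 1.3 kcal/mol too large, which counts as a hit. From one member to the other, the barrier in electronic energy above the reactant at its lowest located minimum at ωB97M-V/def2-TZVP//B3LYP-D3(BJ)/def2-SVP in the gas phase of the methyl member lies 1.2 kcal/mol above that of the 4-acetylphenyl member. The geometry level keeps a pair of its own: the barrier in electronic energy above the reactant at its lowest located minimum at B3LYP-D3(BJ)/def2-SVP in the gas phase for the 4-acetylphenyl member, 17.3 kcal/mol, is lower than that for the methyl member, 20.7 kcal/mol.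

Now we look at each saddle point on the board, one bond at a time. The varied group sits on C3. The bond we ask about now is C3-S4. C3-S4 at the transition state of the 4-acetylphenyl member, 2.46 Å, is longer than that bond at the transition state of the methyl member, 2.35 Å. Our yardstick for any bond's progress is simple to state: the bond orders are of Wiberg's kind, in the IAO basis, at B3LYP-D3(BJ)/def2-SVP. How far has C3-S4 come? The share of its change in bond order that C3-S4 has made at the transition state of the 4-acetylphenyl member, 60%, and that at the transition state of the methyl member, 56%, are about the same.

Across the ring stands C9-O5, the other bond that breaks. C9-O5 at the transition state of the methyl member, 1.92 Å, is longer than that bond at the transition state of the 4-acetylphenyl member, 1.87 Å. As for its progress, the share of its change in bond order that C9-O5 has made at the transition state of the 4-acetylphenyl member, 49%, is smaller than that at the transition state of the methyl member, 55%. Inside one member we can set the two breaking bonds side by side. For the methyl ring, C3-S4 and C9-O5 are about equally far along at the transition state of the methyl member.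

Where on the path do the two saddle points sit? The transition state is central in both members. And where does the step end? On the product side, the reaction energy in electronic energy between the separate, relaxed molecules of the two sides at ωB97M-V/def2-TZVP//B3LYP-D3(BJ)/def2-SVP in the gas phase for the methyl member, 7.9 kcal/mol, is higher than that for the 4-acetylphenyl member, 6.0 kcal/mol.

We come back now to the carbon we changed. Does the C3-S4 distance at the transition state go along with the barrier in this pair? In this pair the lower barrier in electronic energy above the reactant at its lowest located minimum at ωB97M-V/def2-TZVP//B3LYP-D3(BJ)/def2-SVP in the gas phase goes with the longer C3-S4 distance at the transition state.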